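What could the forecaster see, and what not? It saw the step as drawn: `C1CC(/[CH:9]=[CH:4]/[CH2:2][B:7]2OCCO2)C1>>C1CC([C@H:9]([CH:4]=[CH2:2])[B:7]2OCCO2)C1`. It also saw which bonds change, and it saw none of the calculation's numbers. The step drawn here, read from left to right, is a 1,3-borotropic shift of an allylboron compound. B7 stands on C2, the methylene end of a three-carbon chain, and it carries two ring oxygens. C4 joins C2 to C9, and C9 bears a cyclobutyl group. In the drawing B7-C9 forms and B7-C2 breaks, while C4-C9 drops to a single bond and C2-C4 rises to a double bond. What has to be known now is how high the climb is and what the transition state looks like.

The forecaster reasoned that boron would bridge C2 and C9 in one intramolecular move. It reasoned that the empty p orbital on boron would overlap with the pi system as the old bond stretched. The forecaster thought that lone pairs on the two oxygens would donate into that orbital. Boron should then be much less electrophilic, and the forecaster expected the barrier to rise with that weakness. The forecaster expected B7-C2 to be long already at the transition state, and it expected B7-C9 to be a bit longer still. The forecaster pictured a geometry midway between the two minima. It concluded that the transition state would be central.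

Take the departing bond to begin with. How long is B7-C2 at the start, and how long at the saddle point? The calculation starts from a B7-C2 distance of 1.57 Å at the reactant end of the path and reaches a B7-C2 distance of 1.89 Å at the transition state. The forecast of 2.12 Å for B7-C2 was 0.23 Å too long. What of the new bond? The optimised structures show a B7-C9 distance of 1.57 Å at the product end of the path and a B7-C9 distance of 1.81 Å at the transition state. The forecast of 2.22 Å for B7-C9 was 0.41 Å too long. B7-C2 at the transition state, 1.89 Å, is longer than B7-C9, 1.81 Å.

Lengths alone leave open how far each bond has come, so a second measure is needed. By bond order is meant the Wiberg bond order in the IAO basis, by charge the IAO charge, at B3LYP-D3(BJ)/def2-SVP. The saddle point carries B7-C9 with a bond order of 0.52 at the transition state and B7-C2 with a bond order of 0.48. Along the allyl chain it carries C2-C4 with a bond order of 1.30 and C4-C9 with a bond order of 1.23. B7-C9 stands at 54% of its change in bond order, and B7-C2 stands at 51% of its change in bond order. The two forming and breaking bonds have made 53% of their change in bond order on average. The blind forecast that the transition state would be central holds: the transition state is central. At the transition state, B7-C9 and B7-C2 are about equally far along. Is anything hiding between the two ends? The path has a single stage.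

What happens to the charges on the way up? The calculation assigns 0.50 e on B7 at the reactant end of the path and 0.49 e on B7 at the transition state. At the methylene end it assigns -0.40 e on C2 at the reactant end of the path and -0.36 e on C2 at the transition state. At the cyclobutyl-bearing end it assigns -0.15 e on C9 at the reactant end of the path and -0.21 e on C9 at the transition state.

Only now do energies enter. Unless something else is named, an energy here is a free energy (low modes after Grimme, 1 M) at ωB97X-D/def2-TZVP on geometries from B3LYP-D3(BJ)/def2-SVP in the gas phase, and a barrier is counted from the reactant at its lowest located minimum. Where does the product stand against the reactant? The calculation gives a 2.7 kcal/mol reaction energy in free energy (low modes after Grimme, 1 M) between the separate, relaxed molecules of the two sides at ωB97X-D/def2-TZVP//B3LYP-D3(BJ)/def2-SVP in the gas phase. Does a surrounding medium move the climb? Two continuum tests can answer that. Going from the gas phase to the SMD (solvation model based on density) continuum model of acetonitrile at B3LYP-D3(BJ)/def2-SVP, in electronic energy, moves the barrier, counted from the reactant at its lowest located minimum, by 0.4 kcal/mol, which counts as about the same. Going from the gas phase to the SMD (solvation model based on density) continuum model of toluene at B3LYP-D3(BJ)/def2-SVP, in electronic energy, moves the barrier, counted from the reactant at its lowest located minimum, by 0.5 kcal/mol, which counts as about the same. How much then rests on the choice of method? The barrier in free energy (low modes after Grimme, 1 M) above the reactant at its lowest located minimum in the gas phase, always with the saddle point and the minima on both sides as optimised at B3LYP-D3(BJ)/def2-SVP, comes to 42.4 kcal/mol at B3LYP-D3(BJ)/def2-SVP, 37.3 kcal/mol at PBE0-D3(BJ)/def2-SVP, 39.4 kcal/mol at PBE0-D3(BJ)/def2-TZVP, 39.9 kcal/mol at ωB97X-D/def2-SVP and 42.1 kcal/mol at ωB97X-D/def2-TZVP. The blind forecast of 33.0 kcal/mol for the barrier in free energy (low modes after Grimme, 1 M) above the reactant at its lowest located minimum at ωB97X-D/def2-TZVP//B3LYP-D3(BJ)/def2-SVP in the gas phase was 9.1 kcal/mol too low.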